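The one bond to be broken in this step, `C[C@@H:7]1[CH2:8][C:9](Br)=[N:3]1>>C/[CH:7]=[N:3]/[C:9](Br)=[CH2:8]`, is C8-C7, and the bonds C8-C9, N3-C7 and C9-N3 change their order. As drawn, from left to right, this step is a four-electron ring opening of a 1-azetine.

What is the starting molecule? It is a ring of four atoms, C7, C8, C9 and N3, with one nitrogen in it and one double bond, the one joining C9 and N3. C7 is bonded to N3 by a single bond, bears a methyl group and one hydrogen, and is a stereocentre as drawn. C8 is a methylene group between C7 and C9. C9 bears a bromine atom and no hydrogen. N3 carries no hydrogen and has its two ring neighbours as its only partners.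

Which bonds change, and how? C8-C7 breaks, and the ring is open. No pair of atoms gains a bond that it lacked in the ring. C8-C9 rises to a double bond. N3-C7 rises to a double bond. C9-N3 drops to a single bond.

What does each of these atoms bear in the product, `[CH2:8]=[C:9](Br)/[N:3]=[CH:7]/C`? It is an open chain with two double bonds, linked through C9-N3. C7 is now a doubly bonded carbon with its methyl group and its hydrogen, and it is a stereocentre no longer. C8 is a terminal methylene group. C9 holds the bromine atom. N3 stands between C9 and C7.

Does any hydrogen change its place? C7 has its one hydrogen on both sides of the arrow, and C8 has its two.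

The geometries come from B3LYP-D3(BJ)/def2-SVP; the barriers, electronic energies in the gas phase, count from the reactant at its lowest located minimum. At B3LYP-D3(BJ)/def2-SVP this step's barrier is 32.7 kcal/mol, at ωB97M-V/def2-TZVP 35.6 kcal/mol: a move by +2.9 kcal/mol. Among the 328 steps of its class computed alike the median move is +3.7 kcal/mol; between +2.7 kcal/mol and +5.3 kcal/mol lie eight of ten: this step lies inside that span. In eight of ten or more of these steps the class's median, added to the barrier at B3LYP-D3(BJ)/def2-SVP, gave the barrier at ωB97M-V/def2-TZVP to within 1.6 kcal/mol: on a next step of the class computed alike allow for that much. On this step itself 32.7 kcal/mol with the median added gives 36.4 kcal/mol, 0.8 kcal/mol from the 35.6 kcal/mol at ωB97M-V/def2-TZVP: within that allowance.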